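`COC(OC)C(=O)[N:9]1[CH:3]=[CH:5][CH2:7]1`

A: N9 carries the acyl group, a carbonyl whose far side holds a carbon with two methoxy groups. N9 also belongs to a four-membered ring with C3, C5 and C7. C3 and C5 share the ring's double bond and bear one hydrogen each. C7 is a methylene end, bonded to C5 and N9. The step as drawn is `COC(OC)C(=O)[N:9]1[CH:3]=[CH:5][CH2:7]1>>COC(OC)C(=O)/[N:9]=[CH:3]/[CH:5]=[CH2:7]`.

B: Which bonds have to change between those two drawings?

A: N9-C7 breaks, and the ring opens. N9-C3 rises to a double bond, C3-C5 drops to a single bond, and C5-C7 rises to a double bond. The acyl group stays on N9 in the drawn product.

A: The step drawn here, read from left to right, is a ring opening of N-acyl-2-azetines to N-acyl-1-azadienes.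

B: Does the path pass through an intermediate, or does one saddle point carry the whole change? And how far have these bonds moved by the top of the path?

A: The path has a single stage. The saddle point carries a single imaginary frequency of 651i cm-1.

B: How long is the breaking bond there?

A: The optimised path has N9-C7 measuring 1.48 Å at the reactant end of the path and N9-C7 measuring 2.05 Å at the transition state.

B: And how far has that bond come in terms of its order? What about the bonds around it?

A: Charges are IAO charges and bond orders are Wiberg bond orders in the IAO basis, at B3LYP-D3(BJ)/def2-SVP. N9-C7 stands at 47% of its change in bond order at the transition state, and the structure has N9-C7 with a bond order of 0.55. Beside it stand N9-C3 with a bond order of 1.37, C5-C7 with a bond order of 1.33 and C3-C5 with a bond order of 1.52. This is a central transition state.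

B: Which end of the parting bond takes up the charge, N9 or C7?

A: The calculation places -0.15 e on N9 at the reactant end of the path and -0.25 e on N9 at the transition state. Its partner has -0.12 e on C7 at the reactant end of the path and -0.11 e on C7 at the transition state.

B: Now the energy. How high is the climb to that saddle point?

A: The setting, unless another is named: free energy (low modes after Grimme, 1 M), ωB97M-V/def2-TZVP//B3LYP-D3(BJ)/def2-SVP, the gas phase, with a barrier measured from the reactant at its lowest located minimum. The ring opening faces a 35.6 kcal/mol barrier at ωB97M-V/def2-TZVP//B3LYP-D3(BJ)/def2-SVP in the gas phase, in free energy (low modes after Grimme, 1 M), above the reactant at its lowest located minimum.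

B: Does a continuum of acetonitrile alter that climb?

A: Going from the gas phase to a conductor-like polarizable continuum model of acetonitrile at B3LYP-D3(BJ)/def2-SVP, in electronic energy, lowers the barrier, counted from the reactant at its lowest located minimum, by 1.1 kcal/mol.

B: And where does the step end?

A: The open chain is reached with a reaction energy of -10.2 kcal/mol at ωB97M-V/def2-TZVP//B3LYP-D3(BJ)/def2-SVP in the gas phase, in free energy (low modes after Grimme, 1 M), between the reactant and the product, each at its lowest located minimum.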